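`[BH3-:5][NH3+:1].C1COC([C:3](C2CC2)=[O:4])O1`

What does changing the group on C3 from propyl to 1,3-dioxolan-2-yl do to this double hydrogen transfer onto a cyclopropyl ketone?

Start with the drawing, `[BH3-:5][NH3+:1].C1COC([C:3](C2CC2)=[O:4])O1>>[BH2:5][NH2:1].C1COC([C@@H:3](C2CC2)[OH:4])O1`. C3 is the carbonyl carbon, joined to O4 by a double bond. It carries a cyclopropyl group and a 1,3-dioxolan-2-yl group, whose ring holds two oxygens on the carbon attached to C3. The ketone of the propyl member, `CCC[C:3](=[O:4])C1CC1`, keeps the cyclopropyl group and has a propyl chain in that place. Everything else is shared, including the partner `[BH3-:5][NH3+:1]`. H5 moves from B5 to C3 and H1 moves from N1 to O4. H5-C3 and H1-O4 form, B5-H5 and H1-N1 break, and C3-O4 drops to a single bond. The change therefore sits directly on an atom that gains a bond.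

The forecaster reasoned that a propyl chain would push electron density into the carbonyl and leave C3 a poorer hydride acceptor. It argued that the two ring oxygens would pull density away from C3 through a single bond. The forecaster expected the 1,3-dioxolan-2-yl member to have the lower barrier and put a figure on the gap.

Barriers are counted from the separated molecules; unless something else is named they are given in electronic energy, in the gas phase, at ωB97M-V/def2-TZVP//B3LYP-D3(BJ)/def2-SVP. The blind forecast that the 1,3-dioxolan-2-yl member would have the lower barrier holds: the barrier in electronic energy above the separated molecules at ωB97M-V/def2-TZVP//B3LYP-D3(BJ)/def2-SVP in the gas phase for the 1,3-dioxolan-2-yl member, 3.2 kcal/mol, is lower than that for the propyl member, 7.8 kcal/mol. On the size of the gap, the blind forecast of 2.0 kcal/mol for the gap by which the 1,3-dioxolan-2-yl member would lie below the other, both barriers taken in electronic energy above the separated molecules at ωB97M-V/def2-TZVP//B3LYP-D3(BJ)/def2-SVP in the gas phase, came out 2.6 kcal/mol too small. Going from one member to the other, the barrier in electronic energy above the separated molecules at ωB97M-V/def2-TZVP//B3LYP-D3(BJ)/def2-SVP in the gas phase of the propyl member lies 4.6 kcal/mol above that of the 1,3-dioxolan-2-yl member.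

Now look inside the two transition states. The bond orders are of Wiberg's kind, in the IAO basis, at B3LYP-D3(BJ)/def2-SVP. The transition state is central in both members. The 1,3-dioxolan-2-yl member has H1-O4 at 1.36 Å and H5-C3 at 1.38 Å and H1-N1 at 1.15 Å and B5-H5 at 1.37 Å at the transition state of the 1,3-dioxolan-2-yl member. The propyl member has H1-O4 at 1.31 Å and H5-C3 at 1.39 Å and H1-N1 at 1.18 Å and B5-H5 at 1.36 Å at the transition state of the propyl member.

The question starts at C3, where the group was changed. The bond arriving there is H5-C3, and B5-H5 is the bond that gives H5 up. The two members are about the same in the H5-C3 distance, the H1-N1 distance, the B5-H5 distance, the mean share of their change in bond order that the four forming and breaking bonds have made and the synchronicity, all at the transition state. B5-H5 and H5-C3 are about equally far along at the transition state of the 1,3-dioxolan-2-yl member, and at the transition state of the propyl member, B5-H5 and H5-C3 are about equally far along.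

The other hydrogen travels between N1 and O4, so look there next. H1-O4 at the transition state of the propyl member, 1.31 Å, is shorter than that bond at the transition state of the 1,3-dioxolan-2-yl member, 1.36 Å. H1-O4 and H1-N1 are about equally far along at the transition state of the 1,3-dioxolan-2-yl member, and at the transition state of the propyl member, H1-O4 and H1-N1 are about equally far along.

Where does the step end? The reaction energy in electronic energy between the separate, relaxed molecules of the two sides at ωB97M-V/def2-TZVP//B3LYP-D3(BJ)/def2-SVP in the gas phase for the propyl member, -17.1 kcal/mol, is higher than that for the 1,3-dioxolan-2-yl member, -22.8 kcal/mol.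

One more pair of barriers remains to be read beside the first. The barrier in electronic energy above the separated molecules at B3LYP-D3(BJ)/def2-SVP in the gas phase for the propyl member, 1.8 kcal/mol, is higher than that for the 1,3-dioxolan-2-yl member, -3.6 kcal/mol.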